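`CC(C)[C@@H]1[C@@H](C)[C@@H:8]2[CH:5]=[N:9][C@@:2]1(C)[N:6]=[N:1]2`

The bonds that have to break are C2-N6 and N1-C8, in this reaction: `CC(C)[C@@H]1[C@@H](C)[C@@H:8]2[CH:5]=[N:9][C@@:2]1(C)[N:6]=[N:1]2>>CC(C)[C@@H]1[C@@H](C)[CH:8]=[CH:5][N:9]=[C:2]1C.[N:1]#[N:6]`. The step drawn here, read from left to right, is a retro-Diels-Alder loss of dinitrogen from the bridged adduct of an azine and an alkene or allene. The reactant is bicyclic: three bridges of two atoms each join the bridgehead atoms C2 and C8, and each of its three rings has six members. One bridge consists of N6 and N1, linked by a double bond, with N6 attached to C2 and N1 attached to C8. A second bridge consists of C5 and N9, also linked by a double bond, with C5 attached to C8 and N9 attached to C2. The third bridge consists of two saturated carbons: the one attached to C2 bears an isopropyl group, and the one attached to C8 bears a methyl group. At the bridgeheads, C2 carries a methyl group and C8 a hydrogen. The product side has two molecules. N1 and N6 form dinitrogen, in which N6-N1 rises to a triple bond. The other product is a single six-membered ring of C2, N9, C5, C8 and the two saturated carbons. In that ring, C2-N9 rises to a double bond, C5-N9 drops to a single bond and C8-C5 rises to a double bond. Neither product holds a bond between two atoms that are unbonded in the reactant. For both reaction energies the reactant side's energy is taken off the product side's: a difference between the separate, relaxed molecules of the two sides; throughout this class one molecule becomes two; a single level serves throughout, B3LYP-D3(BJ)/def2-SVP in the gas phase, for geometries and harmonic frequencies too. This step's reaction energy: -30.8 kcal/mol in electronic energy, -34.9 kcal/mol with zero-point energy; the correction is -4.1 kcal/mol. Zero-point energy is what vibrations hold even at absolute zero; two molecules made from one have fewer vibrations together than the one had. Leaving the class aside and counting all 8,144 computed steps in which one molecule becomes two, none larger than 24 non-hydrogen atoms, the correction has a median of -3.8 kcal/mol, and four in five lie between -5.0 kcal/mol and -2.4 kcal/mol; where no class is known, take 3.8 kcal/mol off the electronic reaction energy and keep a margin of 1.4 kcal/mol. Counting this class alone, 538 steps give a median correction of -4.1 kcal/mol, four in five between -4.4 kcal/mol and -3.8 kcal/mol; the step told here stands inside that range. The reaction energy with zero-point energy of a further step of this class is estimated by its electronic reaction energy less 4.1 kcal/mol, the margin being 0.3 kcal/mol, that range's farthest reach from its median; the two margins come from how far the corrections scatter; the error of the level itself is in neither. For this step the coarser estimate is -34.6 kcal/mol, the computed value -34.9 kcal/mol: 0.3 kcal/mol away, inside the coarser rule's margin of 1.4 kcal/mol. The class's rule on this step: -30.8 kcal/mol less 4.1 kcal/mol gives -34.9 kcal/mol, which is the computed value to the tenth; on this step the class's rule is the closer of the two.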